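Which bonds change in the step `CC(N[CH2:5]O)[CH:8]=[O:7]>>CC1N[CH:5](O)[CH:8]1[OH:7]`, and what does each reacting atom bear at either end of it? A class here gathers steps in which the same bonds change; in this step a carbon-carbon bond forms, a hydrogen-oxygen bond forms, a carbon-hydrogen bond breaks and a carbon-oxygen double bond becomes a single bond; its fellow members are steps that start from one molecule, from two public data sets, recomputed here. For the class it counts which bonds change and which of them share an atom, nothing else in the molecule; no member has more than 10 non-hydrogen atoms. C5-C8 and O7-H5 have to form, C5-H5 has to break, and C8-O7 drops to a single bond. The reactant is an open chain built on an unlabelled carbon that bears a methyl group, one hydrogen, the nitrogen and the aldehyde carbon C8. C8 carries one hydrogen and the doubly bonded oxygen O7. The nitrogen carries one hydrogen and the methylene carbon C5, which bears a hydroxyl group and two hydrogens, one of them H5. Among the changing bonds, C5 is shared by C5-C8 and C5-H5, C8 by C5-C8 and C8-O7, O7 by C8-O7 and O7-H5, and H5 by O7-H5 and C5-H5. At the saddle point the reacting atoms C5, C8, O7 and H5 form a ring of four atoms. The drawn product has a new four-membered ring made of the nitrogen, C5, C8 and the methyl-bearing carbon. In it C5 bears its hydroxyl group and one hydrogen, and C8 bears one hydrogen and a new hydroxyl group, O7 with the former H5. In this class one molecule passes through the saddle point; its barriers here are measured from the minimum at the reactant end of the path, at B3LYP-D3(BJ)/def2-SVP, gas phase, on that level's own geometries and harmonic frequencies. A barrier with zero-point energy is the electronic barrier plus the change in the energy that vibrations retain at absolute zero. In electronic energy the barrier is 85.9 kcal/mol, with zero-point energy 82.7 kcal/mol: this step's correction comes to -3.2 kcal/mol. 96 of this class's steps give a median correction of -3.5 kcal/mol; their middle four fifths span -4.5 kcal/mol to -2.6 kcal/mol; the step told here lies inside that range. On a further step of the class take 3.5 kcal/mol off the electronic barrier and keep a margin of 1.0 kcal/mol: that held in at least four of five counted steps. Tried on this step: 85.9 kcal/mol with 3.5 kcal/mol taken off comes to 82.4 kcal/mol; the calculation gives 82.7 kcal/mol: 0.3 kcal/mol off, inside the margin.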